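`C/[CH:9]=[CH:6]\[CH:2]=[CH2:3].COC(=O)[CH:4]=[CH2:8]`

What would you think on seeing these two molecules side by side? The forecaster thought of a cycloaddition in which the four-carbon chain from C3 to C9 adds across the double bond of the other molecule. It reasoned that the chain would need to curl into its s-cis form, and that the methyl group on C9 would then point into the cleft of the chain. The forecaster argued that this inward methyl group should cost energy ahead of any bonding, and that it should also get in the way of C8 as it comes toward C9. The forecaster concluded that the barrier should lie above that of a plain chain with the same partner.

What of the two new bonds? The forecaster reasoned that the ester group on C4 would polarise the double bond, so that C8 would normally bond most closely. It thought that the methyl group on C9 would oppose this pull. The forecaster expected the two forming bonds to come out close in length, with C9-C8 expected to be somewhat the longer of the two. The forecaster judged that the forming bonds would stay long and the pi system would be only partly reorganised, so that the transition state should sit midway between the two sides, which is to say central.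

Now look at the structures yourself before any number. The whole change is `C/[CH:9]=[CH:6]\[CH:2]=[CH2:3].COC(=O)[CH:4]=[CH2:8]>>COC(=O)[C@H:4]1[CH2:3][CH:2]=[CH:6][C@H:9](C)[CH2:8]1`. To fix the names, partner A is `[CH2:3]=[CH:2]/[CH:6]=[CH:9]\C`, which bears C2, C3, C6 and C9, and partner B is `[CH2:8]=[CH:4]C(=O)OC`, which bears C4 and C8. C3-C4 forms and C9-C8 forms, and that closes a ring. In the drawn product C2-C6 rises to a double bond, while C2-C3, C6-C9 and C4-C8 drop to single bonds. The reacting atoms form a ring of six atoms at the transition state, which is endo and has the ester carbonyl group s-cis to the C4-C8 double bond. On the course of the reaction, the path runs in one stage.

How far apart are the carbon atoms at the saddle point? Start at the open end of the chain, where the optimised structure has C3-C4 at 2.44 Å at the transition state. On that distance, the forecast of 2.25 Å for C3-C4 was 0.19 Å too short. Then go to the end that bears the methyl group, where you find C9-C8 at 2.10 Å. The forecast of 2.32 Å for C9-C8 was 0.22 Å too long. Set side by side, C3-C4 at the transition state, 2.44 Å, is longer than C9-C8, 2.10 Å.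

How much bonding is there in these contacts? One convention before you read on: by bond order is meant the Wiberg bond order in the IAO basis, by charge the IAO charge, at B3LYP-D3(BJ)/def2-SVP. In the calculation, C3-C4 has covered 28% of the way to its product bond order at the transition state, and C9-C8 has covered 44% of the way to its product bond order. Over the pair, the two forming bonds have made 36% of their change in bond order on average. Where along the way does that place the saddle point? The blind forecast that the transition state would be central does not hold: the saddle point is early.

You have waited for the energy, and it needs a convention too: barriers are counted from the separated molecules; unless something else is named they are given in electronic energy, in the gas phase, at ωB97M-V/def2-TZVP//B3LYP-D3(BJ)/def2-SVP. What does it cost to bend each molecule into shape? At the level of the geometry, the 24.4 kcal/mol of electronic energy to distort partner A, the 9.8 kcal/mol of electronic energy to distort partner B and the electronic interaction energy of -18.6 kcal/mol between them add up to the barrier of 15.6 kcal/mol in electronic energy above the separated molecules at B3LYP-D3(BJ)/def2-SVP in the gas phase. Between the two costs, the electronic distortion energy of partner A at B3LYP-D3(BJ)/def2-SVP in the gas phase, 24.4 kcal/mol, is larger than that of partner B, 9.8 kcal/mol. How high is the climb at the level that the forecast was asked about? The computed result is a barrier of 22.1 kcal/mol in electronic energy above the separated molecules at ωB97M-V/def2-TZVP//B3LYP-D3(BJ)/def2-SVP in the gas phase. As for the height, the blind forecast of 23.0 kcal/mol for the barrier in electronic energy above the separated molecules at ωB97M-V/def2-TZVP//B3LYP-D3(BJ)/def2-SVP in the gas phase was 0.9 kcal/mol too high, which counts as a hit.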